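Look at what sits on the reacting atoms in `C=CC[N:3]=[N+:7]=[N-:6].CN(C)/[CH:2]=[CH:4]/C#N>>C=CC[N:3]1[N:7]=[N:6][C@H:2](N(C)C)[C@H:4]1C#N`. In the azide on the left, N3 carries the allyl group, N7 next to it has the formal plus charge, and N6 at the end of the chain has the formal minus charge. In the second molecule, C2 carries the dimethylamino group, C4 carries the cyano group, and the two carbons share a double bond.

What has to happen? Two bonds form, N3-C4 and N6-C2, and a five-membered ring closes, with the allyl group still on N3. N3-N7 drops to a single bond, and C4-C2 drops to a single bond. The step drawn here, read from left to right, is a 1,3-dipolar cycloaddition of an azide to an alkene.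

The saddle point of this step has the reacting atoms in a ring of five atoms. That saddle point and the minima on both sides were optimised at B3LYP-D3(BJ)/def2-SVP, and every other level you meet here is a single point on those geometries. So two questions are open. How high is the barrier, and how far does its number differ from level to level?

Start at the level of the geometry. Here the level is B3LYP-D3(BJ)/def2-SVP in the gas phase, energies are told in electronic energy and a barrier is measured from the separated molecules, save where something else is named. The calculation arrives at a 20.7 kcal/mol barrier at B3LYP-D3(BJ)/def2-SVP in the gas phase, in electronic energy, above the separated molecules.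

Now the single points. What do you get from ωB97M-V/def2-TZVP? The computed value is a 26.1 kcal/mol barrier at ωB97M-V/def2-TZVP//B3LYP-D3(BJ)/def2-SVP in the gas phase, in electronic energy, above the separated molecules. And from ωB97X-D/def2-TZVP? That single point yields a 29.0 kcal/mol barrier at ωB97X-D/def2-TZVP//B3LYP-D3(BJ)/def2-SVP in the gas phase, in electronic energy, above the separated molecules.

What about the two ends of the path? For the energy between reactants and product, you begin with a reaction energy of -14.3 kcal/mol at B3LYP-D3(BJ)/def2-SVP in the gas phase, in electronic energy, between the separate, relaxed molecules of the two sides. Next in line stands a reaction energy of -19.7 kcal/mol at ωB97M-V/def2-TZVP//B3LYP-D3(BJ)/def2-SVP in the gas phase, in electronic energy, between the separate, relaxed molecules of the two sides. Then comes a reaction energy of -15.7 kcal/mol at ωB97X-D/def2-TZVP//B3LYP-D3(BJ)/def2-SVP in the gas phase, in electronic energy, between the separate, relaxed molecules of the two sides.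

Back to the barrier, and this time set each single point against the level of the geometry. Take the first of them: in electronic energy in the gas phase, the change from B3LYP-D3(BJ)/def2-SVP to ωB97M-V/def2-TZVP//B3LYP-D3(BJ)/def2-SVP raises the barrier, counted from the separated molecules, by 5.4 kcal/mol. Then take the second: in electronic energy in the gas phase, the change from B3LYP-D3(BJ)/def2-SVP to ωB97X-D/def2-TZVP//B3LYP-D3(BJ)/def2-SVP raises the barrier, counted from the separated molecules, by 8.3 kcal/mol.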